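Start with what sits on the reacting atoms in `C/[N:2]=[C:6](\c1ccccc1)[O:7][c:5]1ccccc1>>C[N:2]([C:6](c1ccccc1)=[O:7])[c:5]1ccccc1`. N2 carries a methyl group and is joined to C6 by a double bond. C6 carries a phenyl group of its own and a single bond to O7. O7 is bonded in turn to C5, and C5 is a carbon of a second phenyl ring. The step drawn here, read from left to right, is a Chapman rearrangement.

What kind of molecule is the reactant, then? It is an imidate: C6 holds a carbon-nitrogen double bond and a carbon-oxygen single bond, with the methyl group on the nitrogen and the phenyl ring on the oxygen. Read the four reacting atoms as a chain, C5, O7, C6, N2. C5 stands at one end and N2 at the other, and O7 and C6 lie between them.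

Does anything enter or leave? Nothing does: the two sides hold the same atoms, so this is one molecule turning into an isomer, and both sides are drawn with no formal charge.

Which bonds change? At C5, the bond C5-O7 breaks and a new bond C5-N2 forms, so the ring on C5 changes its partner from the oxygen to the nitrogen. Inside the chain, O7-C6 rises to a double bond and C6-N2 drops to a single bond. What about the methyl group on N2 and the phenyl group on C6? Each stays on its atom as drawn, and the bonds that hold them are absent from the list of changes.

And what is new in the product? It is an amide: N2 now bears the ring through C5, and C6 now has its double bond to O7.

Counted from the reactant at its lowest located minimum; in this class one molecule passes through the saddle point; all at B3LYP-D3(BJ)/def2-SVP, geometries and harmonic frequencies too, as an ideal gas at 298.15 K and 1 atm. The Gibbs free energy of activation is the electronic barrier plus the changes in zero-point energy and thermal enthalpy, plus the entropy term, which is minus the temperature times the change in entropy. A correction of -0.9 kcal/mol leads from 39.3 kcal/mol in electronic energy to 38.4 kcal/mol in free energy. Four in five of 127 counted reactions of the class show a correction from -1.7 kcal/mol to -0.5 kcal/mol, median -1.0 kcal/mol; here it lies inside that range. A margin of 0.7 kcal/mol around the electronic barrier less 1.0 kcal/mol took in at least four in five of these reactions: keep it for a further reaction. What the median correction gives here, 38.3 kcal/mol, misses the computed 38.4 kcal/mol by 0.1 kcal/mol: inside the margin.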